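Student: How high is the barrier when this bicyclic adduct loses carbon dioxide, and which number counts as the barrier?

Tutor: Let us start with the drawing: `C[C:4]1=[CH:3][C@@H:7]2[C:5](=O)[O:10][C@H:9]1[C:2](C(F)(F)F)=[C:6]2C>>C[c:4]1[cH:3][cH:7][c:6](C)[c:2](C(F)(F)F)[cH:9]1.O=[C:5]=[O:10]`. C2 carries the trifluoromethyl group and stands next to C9, the carbon that holds O10. C4 and C6 each carry a methyl group. C4 is a neighbour of C9, and C6 is a neighbour of C7. C5 is the carbonyl carbon, bonded to C7 and O10. The bonds that break are C7-C5 and C9-O10, and C5 leaves with O10 as carbon dioxide.

As drawn, from left to right, this step is a retro-Diels-Alder loss of carbon dioxide from the bicyclic adduct of a 2-pyrone and an alkyne.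

The forecaster reasoned that the aromatic ring gained in the product and the release of a stable small molecule would make the step give off energy. It reasoned that the barrier would depend on how synchronous the two cleavages were and on how much aromatic character could develop at the saddle point. The forecaster thought that the methyl groups would stabilize the developing ring and that the trifluoromethyl group would stabilize partial negative charge on oxygen.

Now we can turn to the energies, and a convention comes first: barriers are counted from the reactant at its lowest located minimum; unless something else is named they are given in electronic energy, in the gas phase, at ωB97M-V/def2-TZVP//B3LYP-D3(BJ)/def2-SVP.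

We begin with the bare electronic energy, where the calculation finds a barrier in electronic energy above the reactant at its lowest located minimum at ωB97M-V/def2-TZVP//B3LYP-D3(BJ)/def2-SVP in the gas phase that comes to 20.5 kcal/mol. As for the height of that saddle point, the blind forecast of 27.0 kcal/mol for the barrier in electronic energy above the reactant at its lowest located minimum at ωB97M-V/def2-TZVP//B3LYP-D3(BJ)/def2-SVP in the gas phase lies 6.5 kcal/mol over the calculated value.

Zero-point energy comes next, with a barrier in electronic energy with zero-point energy above the reactant at its lowest located minimum at ωB97M-V/def2-TZVP//B3LYP-D3(BJ)/def2-SVP in the gas phase that comes to 18.5 kcal/mol.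

The enthalpy of activation is the enthalpy of the saddle point minus that of the reactant, which counts thermal energy and the pressure-volume term beside the electronic and zero-point energy. For this step the enthalpy appears as a barrier in enthalpy above the reactant at its lowest located minimum at ωB97M-V/def2-TZVP//B3LYP-D3(BJ)/def2-SVP in the gas phase that comes to 18.7 kcal/mol.

Free energy is the next kind, and the harmonic treatment yields a barrier in free energy (harmonic, 1 atm) above the reactant at its lowest located minimum at ωB97M-V/def2-TZVP//B3LYP-D3(BJ)/def2-SVP in the gas phase that comes to 18.1 kcal/mol. Going from electronic energy to free energy (harmonic, 1 atm) at B3LYP-D3(BJ)/def2-SVP in the gas phase lowers the barrier, counted from the reactant at its lowest located minimum, by 2.4 kcal/mol. The standard state enters next, with a barrier in free energy (harmonic, 1 M) above the reactant at its lowest located minimum at ωB97M-V/def2-TZVP//B3LYP-D3(BJ)/def2-SVP in the gas phase that comes to 18.1 kcal/mol. The low modes then get their own treatment, which brings a barrier in free energy (low modes after Grimme, 1 atm) above the reactant at its lowest located minimum at ωB97M-V/def2-TZVP//B3LYP-D3(BJ)/def2-SVP in the gas phase that comes to 18.1 kcal/mol and a barrier in free energy (low modes after Grimme, 1 M) above the reactant at its lowest located minimum at ωB97M-V/def2-TZVP//B3LYP-D3(BJ)/def2-SVP in the gas phase that comes to 18.1 kcal/mol.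

You should also ask where the count begins. The minimum at the reactant end of the path is a starting point of its own. Back in electronic energy, the count from that minimum shows a barrier in electronic energy above the minimum at the reactant end of the path at ωB97M-V/def2-TZVP//B3LYP-D3(BJ)/def2-SVP in the gas phase that comes to 20.5 kcal/mol.

That leaves the place where the step leads. The path ends with a reaction energy of -44.2 kcal/mol in electronic energy between the minima at the two ends of the path at ωB97M-V/def2-TZVP//B3LYP-D3(BJ)/def2-SVP in the gas phase. The geometry level shows a reaction energy of -49.6 kcal/mol in electronic energy between the minima at the two ends of the path at B3LYP-D3(BJ)/def2-SVP in the gas phase. The separated products come to a reaction energy of -40.5 kcal/mol in electronic energy between the separate, relaxed molecules of the two sides at ωB97M-V/def2-TZVP//B3LYP-D3(BJ)/def2-SVP in the gas phase. The blind forecast of -38.0 kcal/mol for the reaction energy in electronic energy between the separate, relaxed molecules of the two sides at ωB97M-V/def2-TZVP//B3LYP-D3(BJ)/def2-SVP in the gas phase lies 2.5 kcal/mol over the calculated value.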